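`[H]/[N:5]=[CH:8]/[CH:3]=[CH:6]/O.C[CH3:2]`

Six atoms make up the ring of reacting atoms at the saddle point: C6, C2, H2, N5, C8 and C3. What has to be known about the partners that supply them? In `[H]/[N:5]=[CH:8]/[CH:3]=[CH:6]/O` the chain runs from N5 through C8 and C3 to C6, with double bonds N5-C8 and C3-C6 and a hydroxyl group on C6. The other partner is the ethane `C[CH3:2]`, which brings C2 and H2. What must change to reach `C[CH2:2][CH:6](O)/[CH:3]=[CH:8]\[NH2:5]`? C2-H2 breaks, N5-H2 forms as a new bond, and C6-C2 closes the new carbon-carbon link. Within the chain, N5-C8 drops to a single bond, C3-C8 rises to a double bond, and C6-C3 drops to a single bond.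

The saddle point and the minima on both sides were optimised at B3LYP-D3(BJ)/def2-SVP. Every other level here is a single point on those geometries. A barrier quoted for this step is a barrier at some level, and each level has to be questioned in turn. How high is it at the level of the geometry, and how far does the number differ at the others?

Barriers are counted from the separated molecules; unless something else is named they are given in electronic energy, in the gas phase, at B3LYP-D3(BJ)/def2-SVP. For the level that located the saddle point, the calculation arrives at a barrier of 40.3 kcal/mol in electronic energy above the separated molecules at B3LYP-D3(BJ)/def2-SVP in the gas phase.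

Which number belongs to B3LYP/def2-SVP, the level nearest to it by name? This single point yields a barrier of 47.1 kcal/mol in electronic energy above the separated molecules at B3LYP/def2-SVP//B3LYP-D3(BJ)/def2-SVP in the gas phase. In electronic energy in the gas phase, the change from B3LYP-D3(BJ)/def2-SVP to B3LYP/def2-SVP//B3LYP-D3(BJ)/def2-SVP raises the barrier, counted from the separated molecules, by 6.8 kcal/mol.

Two levels remain, and each has a name and a basis set of its own. What does M06-2X/def2-TZVP give for this saddle point? Its single point comes out as a barrier of 46.2 kcal/mol in electronic energy above the separated molecules at M06-2X/def2-TZVP//B3LYP-D3(BJ)/def2-SVP in the gas phase. In electronic energy in the gas phase, the change from B3LYP-D3(BJ)/def2-SVP to M06-2X/def2-TZVP//B3LYP-D3(BJ)/def2-SVP raises the barrier, counted from the separated molecules, by 5.9 kcal/mol.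

And what of ωB97M-V/def2-TZVP, the remaining level to ask? Here the computed value is a barrier of 47.4 kcal/mol in electronic energy above the separated molecules at ωB97M-V/def2-TZVP//B3LYP-D3(BJ)/def2-SVP in the gas phase. In electronic energy in the gas phase, the change from B3LYP-D3(BJ)/def2-SVP to ωB97M-V/def2-TZVP//B3LYP-D3(BJ)/def2-SVP raises the barrier, counted from the separated molecules, by 7.1 kcal/mol.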